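The two molecules are `[H]/[N:8]=[CH:5]/CN` and `[OH:1][CH2:6][CH3:2]`. In the first, the imine carbon C5 carries one hydrogen and an aminomethyl group, and the imine nitrogen N8 carries one hydrogen. In the second, the hydroxyl oxygen O1 bears H1 and is bonded to the methylene carbon C6, which in turn bears the methyl carbon C2. The products are `[O:1]=[CH2:6]` and `NC[CH:5]([NH2:8])[CH3:2]`. Reading one side against the other, C2-C5 forms and H1-N8 forms, while C6-C2 breaks and O1-H1 breaks. As drawn, C6-O1 rises to a double bond and C5-N8 drops to a single bond. The atoms O1, C6, C2, C5, N8 and H1 close a ring of six atoms at the transition state. The amine nitrogen of the aminomethyl group lies outside this ring.

From the structures alone, the forecaster reasoned that a methyl carbon passing between two carbons should cost more than a hydrogen doing the same, because its orbital is directional and its substituents would have to flatten on the way. It reasoned that the bonds lost and the bonds made would roughly balance, so that no thermodynamic push should ease the climb. The aminomethyl group was thought to be a spectator that would lend the migrating carbon no support. The forecaster therefore expected a very costly step. The hydrogen shift between oxygen and nitrogen should be a cheap motion in the forecaster's view, and H1 would already bond to N8 as it leaves O1. The forecaster pictured a methyl group and a hydrogen both in flight at the top, so the saddle point should sit midway between the two ends. It expected a single transition state and no intermediate.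

Two conventions are needed to follow the path: what follows is electronic energy at B3LYP-D3(BJ)/def2-SVP in the gas phase wherever nothing else is named, with each barrier counted from the complex of the two partners, and the bond orders are of Wiberg's kind, in the IAO basis. The place to look at the reactant end is the contact of H1 with N8 and the gap between C2 and C5: at 2% of the stretch of the path in which the bonds change the electronic energy at B3LYP-D3(BJ)/def2-SVP in the gas phase is 27.5 kcal/mol above the complex of the two partners, with C2-C5 at 2.64 Å (bond order 0.02), H1-N8 at 1.63 Å (0.17), C6-C2 at 1.71 Å (0.95), O1-H1 at 0.99 Å (0.71). On the way to the top the question is where each bond stands in its change. For the proton, O1-H1 reaches half of its change at 31% of the stretch of the path in which the bonds change, and H1-N8 reaches half of its change at 31% of that stretch. Regarding the sequence of these two bonds, the blind forecast that the two bonds would change together along the path holds: along the path O1-H1 and H1-N8 change together. The methyl carbon is the next thing to watch: C6-C2 reaches half of its change at 42% of the stretch of the path in which the bonds change, and C2-C5 reaches half of its change at 57% of that stretch. For the two carbon-carbon bonds, along the path C6-C2 changes before C2-C5. As for the top itself, the transition state lies at 43% of the stretch of the path in which the bonds change. The blind forecast that the transition state would be central holds: judged by how far the bond changes have come, the transition state is central. The calculation finds there a barrier in electronic energy above the complex of the two partners at B3LYP-D3(BJ)/def2-SVP in the gas phase that comes to 68.1 kcal/mol. A single-point energy on the same geometry yields a barrier in electronic energy above the complex of the two partners at ωB97M-V/def2-TZVP//B3LYP-D3(BJ)/def2-SVP in the gas phase that comes to 74.3 kcal/mol. On the height of the climb, the blind forecast of 60.0 kcal/mol for the barrier in electronic energy above the complex of the two partners at B3LYP-D3(BJ)/def2-SVP in the gas phase lies 8.1 kcal/mol under the calculated value. Beyond the top, attention turns to the new bond at C5 and to the departing formaldehyde unit: at 98% of the stretch of the path in which the bonds change the electronic energy at B3LYP-D3(BJ)/def2-SVP in the gas phase is 34.8 kcal/mol above the complex of the two partners, with C2-C5 at 1.83 Å (bond order 0.88), H1-N8 at 1.03 Å (0.87), C6-C2 at 2.51 Å (0.04), O1-H1 at 1.87 Å (0.05). Concerning the profile as a whole, the blind forecast that the path would run in one stage holds: the path runs in one stage.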